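What happens at the reacting atoms in `CCC1(CC)CC[C:9](=[O+:7][O-:4])[CH2:2]C1>>CCC1(CC)CC[C:9]([O:7][OH:4])=[CH:2]C1`, and how high is the barrier of this step?

The reactant `CCC1(CC)CC[C:9](=[O+:7][O-:4])[CH2:2]C1` is a six-membered carbon ring. Its ring carbon C9 carries the carbonyl oxide group: C9 is doubly bonded to O7, which bears the formal positive charge, and O7 is joined to the end oxygen O4, which bears the formal negative charge. A ring methylene stands on each side of C9; one of them is C2, which holds H2 and a second hydrogen. The ring carbon opposite C9 bears two ethyl groups. The step drawn here, read from left to right, is a 1,4-shift of a hydrogen from the syn alkyl group of a carbonyl oxide to its end oxygen. The H2-C2 bond breaks and the H2-O4 bond forms. C2-C9 rises to a double bond, and C9-O7 drops to a single bond. In the product `CCC1(CC)C[CH:2]=[C:9]([O:7][OH:4])CC1`, C9 bears a hydroperoxy group whose end oxygen O4 carries the former H2, the formal charges are gone, and C2 holds one hydrogen.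

In this class one molecule passes through the saddle point; level, geometries and harmonic frequencies: B3LYP-D3(BJ)/def2-SVP, gas phase; both barriers count from the reactant at its lowest located minimum. A barrier with zero-point energy is the electronic barrier plus the change in the energy that vibrations retain at absolute zero. On this step a correction of -2.6 kcal/mol links the electronic barrier, 15.0 kcal/mol, to the barrier with zero-point energy, 12.4 kcal/mol. The corrections of 63 counted steps of the class have a median of -2.7 kcal/mol; four fifths lie from -3.1 kcal/mol to -2.4 kcal/mol; the step told here lies inside that range. For a further step of the class: its electronic barrier less 2.7 kcal/mol, margin 0.4 kcal/mol: enough in at least four of five counted steps. Here: 12.3 kcal/mol with the median correction, 12.4 kcal/mol by the calculation: 0.1 kcal/mol apart, inside the margin.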